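`C/[CH:5]=[CH:6]/[CH2:7][O:10][c:2]1cc[c:9](C(F)F)[cH:8][cH:11]1`

Bonds to keep straight: C11-C5 forms and O10-C7 breaks. The reactant is `C/[CH:5]=[CH:6]/[CH2:7][O:10][c:2]1cc[c:9](C(F)F)[cH:8][cH:11]1`, an aryl ether whose oxygen O10 carries a four-carbon chain through the methylene C7. C7 is joined to C6, and C6 is double-bonded to C5, which bears the methyl group. On the ring side, O10 sits on C2, and C11 is the ring carbon next to C2. The difluoromethyl group hangs on C9, opposite C2 in the six-membered ring.

Reading across to the product `C[C@H:5]([CH:6]=[CH2:7])[C@@H:11]1[C:2](=[O:10])C=C[C:9](C(F)F)=[CH:8]1`: C2-O10 rises to a double bond, C7-C6 rises to a double bond, C6-C5 drops to a single bond. C11 now carries four single bonds and is a stereocentre, as is C5. The ring of the product is drawn as a dienone, and C8-C9 is drawn as a double bond there.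

At the saddle point the six atoms C5, C6, C7, O10, C2 and C11 form the ring of reacting atoms, in the boat shape. C8 and C9 lie outside that ring, and a bond that changes lies out there too.

Questions for myself. How high is the barrier at the level of the geometry? What do the other levels give on the same set of optimised structures? How does the reaction energy come out at each?

Convention for what comes next: the level is B3LYP-D3(BJ)/def2-SVP in the gas phase and the energies are given in electronic energy, unless something else is named; a barrier is counted from the reactant at its lowest located minimum.

For the barriers, the barrier in electronic energy above the reactant at its lowest located minimum in the gas phase, always with the saddle point and the minima on both sides as optimised at B3LYP-D3(BJ)/def2-SVP, comes to 35.7 kcal/mol at B3LYP-D3(BJ)/def2-SVP, 41.2 kcal/mol at B3LYP/def2-SVP, 45.6 kcal/mol at M06-2X/6-31G(d), 40.2 kcal/mol at PBE0-D3(BJ)/def2-SVP and 40.2 kcal/mol at ωB97X-D/6-311+G(d,p).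

Reaction energies, same order of levels. The geometry's own level yields a reaction energy in electronic energy between the separate, relaxed molecules of the two sides at B3LYP-D3(BJ)/def2-SVP in the gas phase that comes to 13.8 kcal/mol. Next comes a reaction energy in electronic energy between the separate, relaxed molecules of the two sides at B3LYP/def2-SVP//B3LYP-D3(BJ)/def2-SVP in the gas phase that comes to 16.7 kcal/mol. Then there is a reaction energy in electronic energy between the separate, relaxed molecules of the two sides at M06-2X/6-31G(d)//B3LYP-D3(BJ)/def2-SVP in the gas phase that comes to 15.5 kcal/mol. The fourth entry is a reaction energy in electronic energy between the separate, relaxed molecules of the two sides at PBE0-D3(BJ)/def2-SVP//B3LYP-D3(BJ)/def2-SVP in the gas phase that comes to 14.1 kcal/mol. The remaining one is a reaction energy in electronic energy between the separate, relaxed molecules of the two sides at ωB97X-D/6-311+G(d,p)//B3LYP-D3(BJ)/def2-SVP in the gas phase that comes to 8.8 kcal/mol.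

Now the shifts against the geometry's own level. Going from B3LYP-D3(BJ)/def2-SVP to B3LYP/def2-SVP//B3LYP-D3(BJ)/def2-SVP, in electronic energy in the gas phase, raises the barrier, counted from the reactant at its lowest located minimum, by 5.5 kcal/mol. Going from B3LYP-D3(BJ)/def2-SVP to M06-2X/6-31G(d)//B3LYP-D3(BJ)/def2-SVP, in electronic energy in the gas phase, raises the barrier, counted from the reactant at its lowest located minimum, by 9.9 kcal/mol. Going from B3LYP-D3(BJ)/def2-SVP to PBE0-D3(BJ)/def2-SVP//B3LYP-D3(BJ)/def2-SVP, in electronic energy in the gas phase, raises the barrier, counted from the reactant at its lowest located minimum, by 4.5 kcal/mol. Going from B3LYP-D3(BJ)/def2-SVP to ωB97X-D/6-311+G(d,p)//B3LYP-D3(BJ)/def2-SVP, in electronic energy in the gas phase, raises the barrier, counted from the reactant at its lowest located minimum, by 4.5 kcal/mol.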